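The reaction `N/[N:8]=[C:4](\O)[CH2:7][CH:9]=O>>N[N:8]([CH:9]=O)[C:4](O)=[CH2:7]` begins with a short chain whose reacting atoms carry few groups. N8 bears an amino group and is joined to C4 by a double bond. C4 bears a hydroxyl group and is also bonded to C7, a methylene carbon. C7 in turn holds C9, the carbon of a formyl group, which carries one hydrogen and the carbonyl oxygen. In the product the formyl group sits on N8, next to the amino group; C4 keeps its hydroxyl group, and C7 is a methylene end. Reading the two structures side by side, C9-N8 forms, C7-C9 breaks, C7-C4 rises to a double bond and C4-N8 drops to a single bond. At the saddle point the reacting atoms C4, C7, C9 and N8 form a ring of four atoms.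

The saddle point and the minima on both sides were optimised at B3LYP-D3(BJ)/def2-SVP, and every other level discussed here is a single point on those geometries. How high does the saddle point stand, and how far does that figure differ from level to level? What reaction energy goes with each level?

Energies are given in electronic energy at B3LYP-D3(BJ)/def2-SVP in the gas phase, unless something else is named, and a barrier is counted from the minimum at the reactant end of the path. For this step the calculation gives a barrier of 46.6 kcal/mol in electronic energy above the minimum at the reactant end of the path at B3LYP-D3(BJ)/def2-SVP in the gas phase. The two ends of the path are separated by a reaction energy of -3.6 kcal/mol in electronic energy between the minima at the two ends of the path at B3LYP-D3(BJ)/def2-SVP in the gas phase.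

The first comparison omits the dispersion term and keeps the basis set. This single point yields a barrier of 47.2 kcal/mol in electronic energy above the minimum at the reactant end of the path at B3LYP/def2-SVP//B3LYP-D3(BJ)/def2-SVP in the gas phase. For the two ends it has a reaction energy of -2.8 kcal/mol in electronic energy between the minima at the two ends of the path at B3LYP/def2-SVP//B3LYP-D3(BJ)/def2-SVP in the gas phase. As for the term itself, at B3LYP-D3(BJ)/def2-SVP, in electronic energy, the D3(BJ) dispersion term moves the barrier, counted from the minimum at the reactant end of the path, by 0.7 kcal/mol, which counts as about the same.

Two further single points remain, each differing in functional and in basis set from the level of the geometries. The first of them returns a barrier of 50.1 kcal/mol in electronic energy above the minimum at the reactant end of the path at M06-2X/def2-TZVP//B3LYP-D3(BJ)/def2-SVP in the gas phase. Its value for the overall step is a reaction energy of -1.4 kcal/mol in electronic energy between the minima at the two ends of the path at M06-2X/def2-TZVP//B3LYP-D3(BJ)/def2-SVP in the gas phase. Set against the geometry's own level, in electronic energy in the gas phase, the change from B3LYP-D3(BJ)/def2-SVP to M06-2X/def2-TZVP//B3LYP-D3(BJ)/def2-SVP raises the barrier, counted from the minimum at the reactant end of the path, by 3.5 kcal/mol.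

The remaining single point returns a barrier of 49.7 kcal/mol in electronic energy above the minimum at the reactant end of the path at ωB97M-V/def2-TZVP//B3LYP-D3(BJ)/def2-SVP in the gas phase. For the overall step it has a reaction energy of -0.1 kcal/mol in electronic energy between the minima at the two ends of the path at ωB97M-V/def2-TZVP//B3LYP-D3(BJ)/def2-SVP in the gas phase. For this final single point, in electronic energy in the gas phase, the change from B3LYP-D3(BJ)/def2-SVP to ωB97M-V/def2-TZVP//B3LYP-D3(BJ)/def2-SVP raises the barrier, counted from the minimum at the reactant end of the path, by 3.1 kcal/mol.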